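`C=[C:4]=[C:3]([C:2]#N)[OH:7]`

Two bonds have to be settled, C2-C4 to be made and C3-C2 to be broken, in this reaction as drawn: `C=[C:4]=[C:3]([C:2]#N)[OH:7]>>[H]/[O+:7]=[C-:3]\[C:4](=C)[C:2]#N`. The bonds that change in this step: a carbon-carbon bond forms, a carbon-carbon bond breaks, a carbon-oxygen single bond becomes a double bond and a carbon-carbon double bond becomes a single bond; the members of its class, steps that start from one molecule, drawn from a public data set and recomputed here, share this pattern. The sorting looks at the changing bonds and at which of them share an atom, at nothing beyond in the molecule; the members hold up to 10 non-hydrogen atoms. The starting molecule is an allene, a row of three carbons joined by two double bonds: a methylene end, the central carbon C4, and C3 at the other end. C4 carries no substituent, and its only neighbours are the methylene carbon and C3. C3 carries two groups, a hydroxyl group through O7 and a cyano group through C2. The cyano group is the part that shifts: it leaves C3 and ends up on the neighbouring C4. At the saddle point C2, C3 and C4 make a ring of three atoms, and O7 lies outside that ring. C3-O7 rises to a double bond, and C3-C4 drops to a single bond. What is new in the product is the cyano group on C4, next to the methylene carbon and C3. C3 now has just two neighbours, O7 and C4, and it bears a formal negative charge and no hydrogen. O7, with its hydrogen, bears a formal positive charge. The geometries come from B3LYP-D3(BJ)/def2-SVP; the barriers, electronic energies in the gas phase, count from the minimum at the reactant end of the path. This step's barrier reads 61.6 kcal/mol at B3LYP-D3(BJ)/def2-SVP and 64.7 kcal/mol at ωB97M-V/def2-TZVP, a move by +3.1 kcal/mol. The class's own record, 73 steps computed alike: a median move of -2.7 kcal/mol, eight of ten from -4.4 kcal/mol to -0.3 kcal/mol: this step lies over the upper end of that span. With the median of the class added, the barrier at B3LYP-D3(BJ)/def2-SVP met the one at ωB97M-V/def2-TZVP within 2.4 kcal/mol in eight of ten or more of the counted steps; the same sum and allowance serve for a next step computed alike. With nothing added this step's barrier at B3LYP-D3(BJ)/def2-SVP lies 3.1 kcal/mol from the one at ωB97M-V/def2-TZVP; the class's median brings it to 58.9 kcal/mol, which is 5.8 kcal/mol off: outside the allowance; here the barrier at B3LYP-D3(BJ)/def2-SVP taken as it is lies nearer than the sum. This step is one of the 73 steps counted.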